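Read as drawn, the reactant `C=[CH:3][CH:4](C)/[CH:1]=[CH:6]\[NH2:9]` is a chain of carbon atoms that ends in an amino group. N9 carries H9 and is bonded to C6; C6 is doubly bonded to C1; C1 is singly bonded to C4. C4 bears a methyl group and the vinyl group, whose inner carbon is C3. The products are `[H]/[N:9]=[CH:6]/[CH:1]=[CH:4]\C` and `C=[CH2:3]`. To get from one side to the other, C3-H9 forms, N9-H9 breaks and C4-C3 breaks. In the drawn structures N9-C6 rises to a double bond, C1-C6 drops to a single bond, and C4-C1 rises to a double bond. At the transition state the reacting atoms make up a ring of six atoms: H9, N9, C6, C1, C4 and C3.

From the structures alone, the forecaster reasoned that all these changes would pass through a single cyclic transition state, so that the path should have one stage. The forecaster argued that the lone pair on nitrogen would push electron density into the chain and, mistakenly, that C4-C3 should be weakened by standing next to a double bond on both sides; in fact the bond is allylic only on the C4 side, and being vinylic at C3 strengthens it. The forecaster thought that the conjugated imine and the departing ethylene should help as well, and it therefore expected a barrier below that of a comparable hydrocarbon fragmentation. It reasoned that C4-C3 should stretch ahead of the hydrogen transfer. The transition state was expected to sit midway along the bond changes.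

Before the path is followed, two conventions need stating. For the energies, what follows is electronic energy at B3LYP-D3(BJ)/def2-SVP in the gas phase wherever nothing else is named, with each barrier counted from the minimum at the reactant end of the path. For the electronic descriptors, the charges are IAO charges and the bond orders are of Wiberg's kind, in the IAO basis.

The place to look on the way up is the position of H9 between N9 and C3, set beside the length of the carbon-carbon bond that has to go. In the calculation, 24% into the stretch of the path in which the bonds change, the electronic energy at B3LYP-D3(BJ)/def2-SVP in the gas phase stands at 47.2 kcal/mol above the minimum at the reactant end of the path; C3-H9 is 1.50 Å long (bond order 0.27), N9-H9 is 1.25 Å long (0.63), C4-C3 is 1.78 Å long (0.79).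

What does the top of the profile cost? The optimised saddle point corresponds to a 57.9 kcal/mol barrier in electronic energy above the minimum at the reactant end of the path at B3LYP-D3(BJ)/def2-SVP in the gas phase. A single-point evaluation on the same geometry returns a 66.7 kcal/mol barrier in electronic energy above the minimum at the reactant end of the path at ωB97M-V/def2-TZVP//B3LYP-D3(BJ)/def2-SVP in the gas phase. On the height of the climb, the blind forecast of 40.0 kcal/mol for the barrier in electronic energy above the minimum at the reactant end of the path at B3LYP-D3(BJ)/def2-SVP in the gas phase was 17.9 kcal/mol too low. Concerning its place along the bond changes: the blind forecast that the transition state would be central does not hold: judged by how far the bond changes have come, the transition state is late.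

Beyond the summit the question is where H9 has settled and what remains between C4 and the vinyl carbon. On the product side, 74% into the stretch of the path in which the bonds change, the electronic energy at B3LYP-D3(BJ)/def2-SVP in the gas phase stands at 45.1 kcal/mol above the minimum at the reactant end of the path; C3-H9 is 1.10 Å long (bond order 0.85), N9-H9 is 1.84 Å long (0.08), C4-C3 is 2.22 Å long (0.19).

There remains the matter of sequence among the three bonds that are made or lost. For the two bonds to hydrogen, along the path N9-H9 and C3-H9 change together. As regards the carbon-carbon cleavage relative to the new bond to hydrogen, the blind forecast that C4-C3 would change before C3-H9 along the path has the numbers leaning against it: the bond orders put C3-H9 slightly ahead, though not by enough on every measure for a firm call. The forecast that the path would run in one stage holds: the path has a single stage.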